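`[Pd:3]<-1(<-[C:1]2N(C=CN2c2c(C)cccc2C)c2c(cccc2C)C)([Br:2])(<-[CH2:5]=[CH:6]1C(OC)=O)[c:4]1c([nH]c(=O)n(c1)[C@@H]1O[C@@H]([C@@H](O)C1)C(=O)OC)=O`

Next to the metal sit a uracil ring, bonded to Pd3 through C4, and the alkene C5-C6, held side-on. C5 is the bare methylene end of that alkene, and C6 is the end with the methyl ester. A nitrogen of the uracil carries a five-membered oxygen ring with a hydroxyl and a second methyl ester, and that ring stays a bystander throughout. Here is the step: `[Pd:3]<-1(<-[C:1]2N(C=CN2c2c(C)cccc2C)c2c(cccc2C)C)([Br:2])(<-[CH2:5]=[CH:6]1C(OC)=O)[c:4]1c([nH]c(=O)n(c1)[C@@H]1O[C@@H]([C@@H](O)C1)C(=O)OC)=O>>[Pd:3]<-1(<-[C:1]2N(C=CN2c2c(cccc2C)C)c2c(cccc2C)C)([C@@H:6](C(OC)=O)[CH2:5][c:4]12cn([C@H]1C[C@H](O)[C@H](O1)C(=O)OC)c([nH]c2=O)=O)[Br:2]`. OrbMol v2 (a neural network potential) provided the energies and geometries. In the starting complex Pd3 holds a dixylyl imidazolylidene carbene and bromide. The step is an insertion of an alkene into a bond between palladium and an aryl carbon. In the drawing C4-C5 forms while Pd3-C5 breaks and Pd3-C4 loosens; C5-C6 drops from a double to a single bond, and Pd3-C6 goes from a dative to a single bond. In the drawn end, C5 is a methylene between C6 and the uracil ring, and Pd3, C4, C5 and C6 form a four-membered ring.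

The drawing leaves some things open. How does the alkene lie before the step begins? At the start the alkene already lies in the plane of the other ligands, and the cost of turning it from an upright form is not counted. How are the ligands arranged on Pd3 at each end? On Pd3, C4 lies opposite Br2 at the start and C6 opposite C1 at the end; rearranged forms were left out. What becomes of C4 once its new bond to C5 exists? At the end C4 still fills a site on Pd3, and the drawing gives this looser hold as an arrow.

Now the shape at the three points. C4-C5 is 2.70 Å at the outset, 1.99 Å at the top and 1.52 Å at the finish. Pd3-C4 goes from 2.03 Å at the outset to 2.10 Å at the top. Pd3-C5 is 2.38 Å at the outset, 2.44 Å at the top and 2.71 Å at the finish. At the top C6-C5 measures 1.41 Å; it is 1.35 Å at the outset and 1.51 Å at the finish, and at the top Pd3-C6 is 2.15 Å, at the finish 2.06 Å. At the outset the angle C4-Pd3-C6 is 108°, at the top 86°.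

OrbMol v2 approximates ωB97M-V/def2-TZVPD; a small network taught at this level on like steps corrected the electronic energies. On the other two ligands, Pd3-C1 passes from 2.00 Å through 2.04 Å at the top to 2.12 Å, and Pd3-Br2 moves from 2.52 Å through 2.47 Å at the top to 2.44 Å. The measure is gas-phase electronic energy, from the first minimum, save where noted. The climb costs a barrier that comes to 11.7 kcal/mol in electronic energy. A single initial conformer underlies the barrier. The end lies 9.3 kcal/mol below the start in electronic energy, and the finish faces a return barrier of 21.0 kcal/mol in electronic energy. Thermal terms come from the potential without the correction. With those terms added, this step carries a free energy barrier of 12.7 kcal/mol at 298 K and one atmosphere (low modes treated after Grimme). In free energy at 298 K, the end minus the start is -8.0 kcal/mol.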